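How high is the barrier of the step `C/[N:3]=[C:4](\C)[O:7][c:6]1cccc(-c2ccoc2)c1>>C[N:3]([C:4](C)=[O:7])[c:6]1cccc(-c2ccoc2)c1` at each level of theory applied to one set of structures, and how far do those numbers stand from the level at which the structures were found?

C6-N3 has to form and C6-O7 has to break. In the reactant, O7 bridges the aryl carbon C6 and C4, while C4 carries a methyl group and a double bond to N3, which bears a methyl group of its own. In the product, N3 holds three single bonds, to C6, to C4 and to its methyl group, and the furan ring keeps its place on the benzene ring, meta to C6. O7-C4 rises to a double bond and C4-N3 drops to a single bond. The aryl ring thus trades its oxygen for a nitrogen, and the four atoms C6, O7, C4 and N3 are the ones to watch. As drawn, from left to right, this step is a Chapman rearrangement.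

The saddle point and the minima on both sides were optimised at B3LYP-D3(BJ)/def2-SVP, and every other level here is a single point on those structures. What barrier does this level give? What do the single points give on the same structures? What reaction energy goes with each level? How far does each single point stand from the geometry's own level?

Unless something else is named, an energy here is an electronic energy at B3LYP-D3(BJ)/def2-SVP in the gas phase, and a barrier is counted from the reactant at its lowest located minimum. The step faces a 40.7 kcal/mol barrier in electronic energy above the reactant at its lowest located minimum at B3LYP-D3(BJ)/def2-SVP in the gas phase. The first single point on these structures gives a 40.5 kcal/mol barrier in electronic energy above the reactant at its lowest located minimum at B3LYP/6-31G(d)//B3LYP-D3(BJ)/def2-SVP in the gas phase. A second single point returns a 41.0 kcal/mol barrier in electronic energy above the reactant at its lowest located minimum at ωB97X-D/def2-SVP//B3LYP-D3(BJ)/def2-SVP in the gas phase. Its companion with a different basis set comes to a 39.9 kcal/mol barrier in electronic energy above the reactant at its lowest located minimum at ωB97X-D/6-311+G(d,p)//B3LYP-D3(BJ)/def2-SVP in the gas phase. A fourth single point yields a 39.6 kcal/mol barrier in electronic energy above the reactant at its lowest located minimum at ωB97M-V/def2-TZVP//B3LYP-D3(BJ)/def2-SVP in the gas phase.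

Now the reaction energies, in the same order of levels. The geometry's own level assigns the step a reaction energy of -21.2 kcal/mol in electronic energy between the separate, relaxed molecules of the two sides at B3LYP-D3(BJ)/def2-SVP in the gas phase. The first single point assigns it a reaction energy of -18.4 kcal/mol in electronic energy between the separate, relaxed molecules of the two sides at B3LYP/6-31G(d)//B3LYP-D3(BJ)/def2-SVP in the gas phase. The second assigns it a reaction energy of -23.2 kcal/mol in electronic energy between the separate, relaxed molecules of the two sides at ωB97X-D/def2-SVP//B3LYP-D3(BJ)/def2-SVP in the gas phase. Its companion assigns it a reaction energy of -23.6 kcal/mol in electronic energy between the separate, relaxed molecules of the two sides at ωB97X-D/6-311+G(d,p)//B3LYP-D3(BJ)/def2-SVP in the gas phase. The fourth assigns it a reaction energy of -21.2 kcal/mol in electronic energy between the separate, relaxed molecules of the two sides at ωB97M-V/def2-TZVP//B3LYP-D3(BJ)/def2-SVP in the gas phase.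

The shifts against the geometry's own level come next, in the same order. To begin, going from B3LYP-D3(BJ)/def2-SVP to B3LYP/6-31G(d)//B3LYP-D3(BJ)/def2-SVP, in electronic energy in the gas phase, moves the barrier, counted from the reactant at its lowest located minimum, by 0.2 kcal/mol, which counts as about the same. Then, going from B3LYP-D3(BJ)/def2-SVP to ωB97X-D/def2-SVP//B3LYP-D3(BJ)/def2-SVP, in electronic energy in the gas phase, moves the barrier, counted from the reactant at its lowest located minimum, by 0.3 kcal/mol, which counts as about the same. And going from B3LYP-D3(BJ)/def2-SVP to ωB97X-D/6-311+G(d,p)//B3LYP-D3(BJ)/def2-SVP, in electronic energy in the gas phase, moves the barrier, counted from the reactant at its lowest located minimum, by 0.8 kcal/mol, which counts as about the same.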